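How high is the barrier of the step that takes `O=[C:1]1[CH2:8][CH2:9][N:2]1c1ccncc1` to `O=C=Nc1ccncc1` and `C=C`, and how far does the number differ from level to level?

The reactant is a four-membered ring of C1, C8, C9 and N2. C1 carries the carbonyl oxygen, N2 carries a pyridine ring, joined through the ring carbon opposite the ring nitrogen, and C8 and C9 are methylene groups. C8 is bonded to C1, and C9 is bonded to N2. Two bonds break, C8-C1 and C9-N2. C8-C9 rises to a double bond, and N2-C1 rises to a double bond as well. As drawn, from left to right, this step is a [2+2] cycloreversion of a beta-lactam to an alkene and an isocyanate.

The saddle point and the minima on both sides were optimised at B3LYP-D3(BJ)/def2-SVP in the gas phase; each other level here is a single point on those structures. Two things are open. How high is the saddle point above the reactant at the geometry's own level? What do the other levels give for the barrier and the reaction energy on the same structures?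

Barriers are counted from the reactant at its lowest located minimum; unless something else is named they are given in electronic energy, in the gas phase, at B3LYP-D3(BJ)/def2-SVP. The calculation arrives at a barrier of 58.2 kcal/mol in electronic energy above the reactant at its lowest located minimum at B3LYP-D3(BJ)/def2-SVP in the gas phase. Between the two sides stands a reaction energy in electronic energy between the separate, relaxed molecules of the two sides at B3LYP-D3(BJ)/def2-SVP in the gas phase that comes to 21.9 kcal/mol.

Now the basis set changes. Two levels share a basis set that differs from the geometry's own. The first of this pair has a barrier of 56.1 kcal/mol in electronic energy above the reactant at its lowest located minimum at B3LYP-D3(BJ)/6-31G(d)//B3LYP-D3(BJ)/def2-SVP in the gas phase. Its two sides are separated by a reaction energy in electronic energy between the separate, relaxed molecules of the two sides at B3LYP-D3(BJ)/6-31G(d)//B3LYP-D3(BJ)/def2-SVP in the gas phase that comes to 23.0 kcal/mol. Going from B3LYP-D3(BJ)/def2-SVP to B3LYP-D3(BJ)/6-31G(d)//B3LYP-D3(BJ)/def2-SVP, in electronic energy in the gas phase, lowers the barrier, counted from the reactant at its lowest located minimum, by 2.1 kcal/mol. The second of the pair has a barrier of 55.8 kcal/mol in electronic energy above the reactant at its lowest located minimum at B3LYP/6-31G(d)//B3LYP-D3(BJ)/def2-SVP in the gas phase. For its two sides there is a reaction energy in electronic energy between the separate, relaxed molecules of the two sides at B3LYP/6-31G(d)//B3LYP-D3(BJ)/def2-SVP in the gas phase that comes to 18.0 kcal/mol. Going from B3LYP-D3(BJ)/def2-SVP to B3LYP/6-31G(d)//B3LYP-D3(BJ)/def2-SVP, in electronic energy in the gas phase, lowers the barrier, counted from the reactant at its lowest located minimum, by 2.4 kcal/mol.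

Next stand two levels that share a basis set of their own. The step then has a barrier of 60.7 kcal/mol in electronic energy above the reactant at its lowest located minimum at M06-2X/def2-TZVP//B3LYP-D3(BJ)/def2-SVP in the gas phase. Its two sides are separated by a reaction energy in electronic energy between the separate, relaxed molecules of the two sides at M06-2X/def2-TZVP//B3LYP-D3(BJ)/def2-SVP in the gas phase that comes to 20.0 kcal/mol. Going from B3LYP-D3(BJ)/def2-SVP to M06-2X/def2-TZVP//B3LYP-D3(BJ)/def2-SVP, in electronic energy in the gas phase, raises the barrier, counted from the reactant at its lowest located minimum, by 2.5 kcal/mol. The partner level has a barrier of 60.5 kcal/mol in electronic energy above the reactant at its lowest located minimum at ωB97M-V/def2-TZVP//B3LYP-D3(BJ)/def2-SVP in the gas phase. For its two sides there is a reaction energy in electronic energy between the separate, relaxed molecules of the two sides at ωB97M-V/def2-TZVP//B3LYP-D3(BJ)/def2-SVP in the gas phase that comes to 21.5 kcal/mol. Going from B3LYP-D3(BJ)/def2-SVP to ωB97M-V/def2-TZVP//B3LYP-D3(BJ)/def2-SVP, in electronic energy in the gas phase, raises the barrier, counted from the reactant at its lowest located minimum, by 2.3 kcal/mol.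

The remaining level returns to the basis set of the geometry's own level. Here the step has a barrier of 67.3 kcal/mol in electronic energy above the reactant at its lowest located minimum at ωB97X-D/def2-SVP//B3LYP-D3(BJ)/def2-SVP in the gas phase. Its two sides are separated by a reaction energy in electronic energy between the separate, relaxed molecules of the two sides at ωB97X-D/def2-SVP//B3LYP-D3(BJ)/def2-SVP in the gas phase that comes to 28.0 kcal/mol. Going from B3LYP-D3(BJ)/def2-SVP to ωB97X-D/def2-SVP//B3LYP-D3(BJ)/def2-SVP, in electronic energy in the gas phase, raises the barrier, counted from the reactant at its lowest located minimum, by 9.1 kcal/mol.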